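On seeing `Cn1c(=O)c(Oc2ccc(F)cc2F)cc2cnc(NC(C)(C)C[OH:3])nc21.CC(C)[C:4](=O)[n+:7]1ccc(N2CCCC2)cc1.CC(=O)[O-:5]>>CC(C)[C:4](=O)[O:3]CC(C)(C)Nc1ncc2cc(Oc3ccc(F)cc3F)c(=O)n(C)c2n1.CC(=O)[OH:5].c1c[n:7]ccc1N1CCCC1`, the forecaster thought of a tightly organised ion pair in the gas phase. It pictured acetate held close to the hydroxyl group and to the cationic ring.

As drawn, the step is an acyl transfer from an acyl pyridinium ion to an alcohol, with a carboxylate taking the proton.

Which atoms take part? The substrate carries its hydroxyl group, with O3 and H3, on a methylene end beside a carbon with two methyl groups. The isobutyryl pyrrolidinopyridinium joins its carbonyl carbon C4 to the ring nitrogen N7, which bears the positive charge. The acetate offers O5 and bears the negative charge. O3-C4 forms and H3-O5 forms; C4-N7 breaks and O3-H3 breaks. On the right stand the isobutyrate ester of the substrate, acetic acid and the neutral pyrrolidinopyridine.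

How high should the barrier be? The forecaster saw the structures, the bonds that change, the method and what was asked, but no number. The forecaster reasoned that acetate is a strong base in the gas phase. It thought that the nearby acetate would make O3 quite nucleophilic. The forecaster judged that the pyrrolidine group would make the pyridinium a less reactive acylating agent. It expected electrostatic attraction to stabilise the reactant minimum strongly. Acetate should give up some of that attraction as C4 becomes tetrahedral. From these points the forecaster inferred its figure for the barrier.

How should the transition state look? The forecaster reasoned that a hydroxyl oxygen gaining a bond to a carbonyl carbon would become much more acidic. It expected the proton to have moved largely to acetate, and it expected H3-O5 to be close to a finished hydroxyl bond. The forecaster pictured a nearly tetrahedral C4. It judged the pyrrolidinopyridine to be a good neutral leaving group. That group should depart in concert with the addition or soon behind it, and C4-N7 should be clearly stretched.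

Now to the calculation. Behind both geometries and energies stands the neural network potential OrbMol v2. The potential mimics ωB97M-V/def2-TZVPD. The electronic energies were corrected by a small network trained on like steps at the potential's target DFT level. Energies are gas-phase electronic energy, counted from the minimum at the start of the path; in that minimum the molecules form a single complex.

What is the barrier, then? This step has a barrier that comes to 6.8 kcal/mol; the blind guess of 12.0 kcal/mol for the barrier lay 5.2 kcal/mol too high. The reaction as drawn comes with a reaction energy of -22.1 kcal/mol between the path's two minima, with the products together as one complex. Just one starting arrangement and conformer of the partners was followed.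

Wiberg bond orders were taken from GFN2-xTB. Where does the proton stand? The hydroxyl group of the substrate has O3-H3 at 1.00 Å at the reactant end of the path. Next comes an O3-H3 distance of 1.19 Å in the transition state. Beside it stands an H3-O5 distance of 1.23 Å at the saddle; the forecast of 1.10 Å for H3-O5 lay 0.13 Å too short. H3 carries a bond order of 0.43 for O3-H3 and a bond order of 0.41 for H3-O5. On the product side stands an H3-O5 distance of 0.98 Å at the product end of the path.

How close are the two atoms of the new ester link? Between them lies an O3-C4 distance of 1.87 Å in the transition state, with a bond order of 0.40 for O3-C4. The ester holds an O3-C4 distance of 1.36 Å at the product end.

What remains is the bond to the leaving nitrogen. The isobutyryl pyrrolidinopyridinium has C4-N7 measuring 1.46 Å at the start of the path. The bond then carries a bond order of 0.80 for C4-N7 at the transition state. Here the calculation yields C4-N7 at 1.54 Å in the transition structure; the guess of 1.70 Å for C4-N7 lay 0.16 Å too long. Zero-point energy is not part of the electronic energies, while a hydrogen moves in this step. The path ends with the pyridine off the carbon, and a shallow adduct in between cannot be ruled out at the reference level.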